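Start with what the forecaster could see, and what was kept out of sight. It had the two drawn structures, the list of bonds that change, and the method; it had no number from the calculation. You are in the same position for the next few minutes, so look at the reaction with me: `C[CH2:5][N:7]=[C:4](N)N>>C[CH:5]1[NH:7][C:4]1(N)N`.

What can you read off the drawing? In the reactant `C[CH2:5][N:7]=[C:4](N)N`, C5 carries a methyl group and the hydrogen H5, and it is bonded to N7. N7 is double-bonded to C4, and C4 carries two amino groups. In the product `C[CH:5]1[NH:7][C:4]1(N)N`, C5, N7 and C4 make a ring of three atoms. The bond C5-C4 forms. The bond N7-H5 forms. The bond C5-H5 breaks. The bond C4-N7 drops to a single bond. The hydrogen moves from a carbon to the nitrogen next door, and the carbon it leaves bonds to the carbon on the other side of that nitrogen.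

How did the forecaster get from there to its guesses? The forecaster reasoned that the reactant profits from a double bond conjugated with two amino groups. It reasoned that the product gives this up and closes a small ring as well. The product should therefore lie high above the reactant, in the forecaster's view. The forecaster pictured the hydrogen bridging C5 and N7 on its way across, and it thought that such sharing would be costly for want of good overlap with both partners. The forecaster argued that the two amino groups would make C4 reluctant to take a new bond from C5, and it expected the methyl group to help only slightly. From all this a very high barrier was expected. The forecaster inferred that the saddle point should look like the product, since the product was thought to lie so high. The bond from C5 to H5 should then already be stretched a good way, and the bond from N7 to H5 should be approaching its final length.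

Now the optimised structures. Where does the hydrogen begin? The reactant has a C5-H5 distance of 1.11 Å at the reactant end of the path. At the saddle point, where the reacting atoms form a ring of four atoms, the same bond appears as a C5-H5 distance of 1.18 Å at the transition state. On that length, the forecast of 1.42 Å for C5-H5 came out 0.24 Å too long. And the partner that receives the hydrogen? There you find an N7-H5 distance of 1.38 Å, to be set beside an N7-H5 distance of 1.02 Å at the product end of the path. The blind forecast of 1.28 Å for N7-H5 at the transition state came out 0.10 Å too short, which counts as a hit. The carbon-carbon contact completes the geometry, with a C5-C4 distance of 1.59 Å and a C5-C4 distance of 1.49 Å at the product end of the path.

Lengths are one way to look; bond orders are another, and you need a definition for them: by bond order is meant the Wiberg bond order in the IAO basis, by charge the IAO charge, at B3LYP-D3(BJ)/def2-SVP. How far has each bond come? C5-C4 has made 82% of its change in bond order at the transition state. For the two bonds to hydrogen, N7-H5 has made 31% of its change in bond order, and C5-H5 has made 37% of its change in bond order. Along the path N7-H5 lags behind C5-C4, and along the path C5-H5 lags behind C5-C4. Which motion carries the molecule over the top? The saddle point has a single imaginary frequency of 881i cm-1, and of the stretching of the three forming and breaking bonds in the imaginary mode, N7-H5 makes up 80%. Now average over the bonds: on average the three forming and breaking bonds stand at 50% of their change in bond order at the transition state. As to where the saddle point stands on the path, the blind forecast that the transition state would be late does not hold: the transition state is central.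

That leaves the energies, and they need a convention: what follows is electronic energy at ωB97M-V/def2-TZVP on geometries from B3LYP-D3(BJ)/def2-SVP in the gas phase wherever nothing else is named, with each barrier counted from the minimum at the reactant end of the path. What separates the two ends? The calculation finds a 25.2 kcal/mol reaction energy in electronic energy between the minima at the two ends of the path at ωB97M-V/def2-TZVP//B3LYP-D3(BJ)/def2-SVP in the gas phase. How high is the climb? It comes out as a barrier of 87.1 kcal/mol in electronic energy above the minimum at the reactant end of the path at ωB97M-V/def2-TZVP//B3LYP-D3(BJ)/def2-SVP in the gas phase. For this height, the blind forecast of 78.0 kcal/mol for the barrier in electronic energy above the minimum at the reactant end of the path at ωB97M-V/def2-TZVP//B3LYP-D3(BJ)/def2-SVP in the gas phase came out 9.1 kcal/mol too low.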